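The step runs as drawn: `[Au+:2]<-1(<-[C:3]2N(C=CN2c2c(C)cccc2C)c2c(cccc2C)C)<-[C:5](C)#[C:1]1c1cnc(-c2ccc(OCC3CCCCC3)c(c2)C#N)nc1[NH2:4]>>[Au:2](<-[C:3]1N(C=CN1c1c(cccc1C)C)c1c(C)cccc1C)[C:1]1=[C:5]([NH2+:4]c2nc(-c3cc(C#N)c(OCC4CCCCC4)cc3)ncc21)C`

Start at the cyclohexane ring at the far end of the structure. A methylene joins it to an ether oxygen on a benzene ring, and the neighbouring carbon of that ring carries a nitrile. The benzene ring is attached to a pyrimidine at the carbon between the ring nitrogens. Further round the pyrimidine, the amino nitrogen N4 sits on one carbon, and the adjacent carbon carries the alkyne through C1. C5, the other alkyne carbon, bears a methyl group. Both alkyne carbons hold Au2 side-on, and Au2 also carries the carbene carbon C3.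

The energies and geometries were computed with OrbMol v2 (a neural network potential). The ligands of Au2 at the start include a dixylyl imidazolylidene carbene. The step is the attack of an ortho heteroatom on an aryl alkyne bound to gold. As drawn, C5-N4 forms while Au2-C5 breaks. In the drawn end form, a new ring fused to the pyrimidine contains C1, C5 and N4, and Au2 sits on C1 alone. The complex bears a single positive charge, and no counterion was included.

How far has N4 come at the transition state? At the saddle point C5-N4 is 2.23 Å, at the end 1.52 Å. How far has the metal let go of C5? Au2-C5 is 2.25 Å at the start, 2.72 Å in the transition state and 3.08 Å at the end. Does C1 take up the metal meanwhile? At the start Au2-C1 is 2.23 Å, at the saddle point 2.07 Å, at the end 2.04 Å. The angle Au2-C1-C5 passes from 75° at the start to 107° in the transition state and to 130° at the end. Does the alkyne stretch? C1-C5 is 1.27 Å at the saddle, against 1.23 Å at the start and 1.34 Å at the end. Does the carbene hold its place on Au2? Au2-C3 is 2.03 Å at the start, 2.03 Å at the saddle point and 2.04 Å at the end. At the saddle point the angle C3-Au2-C1 is 180°, at the end 175°.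

What does the step cost? OrbMol v2 imitates ωB97M-V/def2-TZVPD, and a small network taught at this level on similar steps corrected its electronic energies. Zero-point energy is left out of the electronic energies. Counting starts at the starting minimum, in gas-phase electronic energy, where nothing else is named. The step needs a climb of 20.5 kcal/mol in electronic energy to the saddle point and carries a free energy barrier of 22.6 kcal/mol at 298 K and one atmosphere (low modes treated after Grimme). The path began from a single initial conformer. Counted from the start, the final form is 1.3 kcal/mol higher in electronic energy. The end form has a return barrier of 19.2 kcal/mol in electronic energy. Thermal terms were taken from the uncorrected potential. The free energy of the step at 298 K comes to 7.7 kcal/mol. Just this step of the cycle was calculated.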